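How high is the barrier for this step, and how does its transition state compare with a forecast made from the structures alone?

Let us begin with what the forecaster could see: the structures, the bonds that change, the level, the medium and what was asked. It could see no number of the calculation. The reaction as drawn is `C/[CH:2]=[C:5](\C)N.C[CH2:9][CH:3]=O>>C[CH:2]([C:5](C)(N)[CH:3]=O)[CH2:9]C`. Partner A is `C[CH2:9][CH:3]=O`, which bears C3 and C9, and partner B is `C/[CH:2]=[C:5](\C)N`, which bears C2 and C5. Now read the two sides of the arrow with me: C9-C2 forms, C3-C5 forms, C9-C3 breaks, and C5-C2 drops to a single bond. On the product side, C5 carries its methyl group, its amino group, C2 and C3. C2 carries its methyl group and the ethyl group, which is attached through C9. At the transition state the reacting atoms form a ring of four atoms: C2, C5, C3 and C9.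

The forecaster reasoned that a single bond adding to a double bond through such a ring would be orbitally disfavoured. It expected the polarity of the two new pairings to help only a little. It judged that a carbon migrating between two carbons would be a poor migrating partner with no heteroatom lone pair to bridge it. The forecaster inferred one figure for the barrier from these points. The forecaster pictured the migrating carbon C9 nearly symmetrically placed between C3 and C2. It expected C9-C3 to be stretched at the transition state, and it expected C9-C2 to be somewhat longer than that. Bond making and bond breaking should be nearly balanced, so the transition state should lie at the centre of the path.

Now the calculation, one item at a time. The saddle point has a single imaginary frequency of 876i cm-1, and along the path the bonds change in one stage. Start with the height of the climb. Energies are given in electronic energy at ωB97M-V/def2-TZVP//B3LYP-D3(BJ)/def2-SVP in the gas phase, unless something else is named, and a barrier is counted from the complex of the two partners. For this step the calculation gives a 75.0 kcal/mol barrier in electronic energy above the complex of the two partners at ωB97M-V/def2-TZVP//B3LYP-D3(BJ)/def2-SVP in the gas phase. The blind forecast of 58.0 kcal/mol for the barrier in electronic energy above the complex of the two partners at ωB97M-V/def2-TZVP//B3LYP-D3(BJ)/def2-SVP in the gas phase lies 17.0 kcal/mol under the calculated value. The two ends of the path are separated by a reaction energy of -10.8 kcal/mol in electronic energy between the minima at the two ends of the path at ωB97M-V/def2-TZVP//B3LYP-D3(BJ)/def2-SVP in the gas phase.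

Next come the lengths, beginning with the breaking bond. The path opens with C9-C3 at 1.51 Å at the reactant end of the path, and the optimised structure has C9-C3 at 1.97 Å at the transition state. The forecast of 2.05 Å for C9-C3 is 0.08 Å longer than the calculated value and counts as a hit. Turn now to the bond that joins C9 to C2, where the saddle point has C9-C2 at 2.33 Å. The forecast of 2.20 Å for C9-C2 is 0.13 Å shorter than the calculated value and counts as a hit. Taken together, though, the two lengths place C9 less symmetrically between C3 and C2 than the forecaster pictured. The remaining new bond appears in the same structure with C3-C5 at 1.70 Å. The path closes with C9-C2 at 1.55 Å at the product end of the path and C3-C5 at 1.53 Å.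

What happens to the charge between the two partners? Before we answer, a word on terms: by bond order is meant the Wiberg bond order in the IAO basis, by charge the IAO charge, at B3LYP-D3(BJ)/def2-SVP. The gap from the HOMO of partner B to the LUMO of partner A at B3LYP-D3(BJ)/def2-SVP, 4.6 eV, is smaller than the gap from the HOMO of partner A to the LUMO of partner B at B3LYP-D3(BJ)/def2-SVP, 8.2 eV. Partner B has given up 0.28 e of charge at the transition state, and partner A has taken up 0.28 e of charge at the transition state. Atom C2 carries -0.24 e on C2 at the reactant end of the path, then 0.02 e on C2 at the transition state.

That leaves the question of how far each bond has come. The drawn double bond C5-C2 shows a C5-C2 bond order of 1.14. The bond order of C9-C2 at the transition state, 0.26, is smaller than that of C3-C5, 0.66. C3-C5 stands at 70% of its change in bond order at the transition state, C9-C3 stands at 48% of its change in bond order, and C9-C2 stands at 26% of its change in bond order. C3-C5 is further along than C9-C2 at the transition state. On average the three forming and breaking bonds stand at 48% of their change in bond order at the transition state, and the saddle point has a synchronicity of 0.77 at the transition state. The blind forecast that the transition state would be central holds: this is a central transition state.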